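In `C[CH:6]=[N+:1]=[N-:7]` the carbon C6 carries a methyl group and one hydrogen and is joined to N1, which bears the formal positive charge; N7, the terminal nitrogen, bears the negative one. In `NC(=O)[CH:3]=[CH2:4]` the alkene carbon C3 carries the primary amide group, while C4 is a bare methylene end.

The product `C[C@@H:6]1[N:1]=[N:7][C@@H:3](C(N)=O)[CH2:4]1` has a ring of five atoms. To close it, C6-C4 forms and N7-C3 forms, so the methylene end goes to the methyl-bearing carbon and the amide-bearing carbon goes to the terminal nitrogen. C4-C3 and C6-N1 each drop to a single bond.

How high is the saddle point of this ring closure, and how far does the answer depend on the kind of energy and on the place from which the climb is counted?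

An energy needs a convention: the level is ωB97M-V/def2-TZVP//B3LYP-D3(BJ)/def2-SVP in the gas phase and the energies are given in electronic energy, unless something else is named; a barrier is counted from the separated molecules. On these terms the calculation finds a 7.0 kcal/mol barrier in electronic energy above the separated molecules at ωB97M-V/def2-TZVP//B3LYP-D3(BJ)/def2-SVP in the gas phase.

What does the vibrating molecule add to this? Zero-point energy is the vibrational energy that a molecule keeps even in its lowest vibrational state. With this term included the same saddle point stands at an 8.8 kcal/mol barrier in electronic energy with zero-point energy above the separated molecules at ωB97M-V/def2-TZVP//B3LYP-D3(BJ)/def2-SVP in the gas phase.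

What comes with the thermal terms? The next quantity is a 7.9 kcal/mol barrier in enthalpy above the separated molecules at ωB97M-V/def2-TZVP//B3LYP-D3(BJ)/def2-SVP in the gas phase.

And the free energy? Here the computed value is a 21.3 kcal/mol barrier in free energy (harmonic, 1 atm) above the separated molecules at ωB97M-V/def2-TZVP//B3LYP-D3(BJ)/def2-SVP in the gas phase.

Does the handling of the softest vibrations matter? With them treated differently, the result is a 21.8 kcal/mol barrier in free energy (low modes after Grimme, 1 atm) above the separated molecules at ωB97M-V/def2-TZVP//B3LYP-D3(BJ)/def2-SVP in the gas phase.

Which standard state is meant? For the other one, with the harmonic treatment kept, the climb comes out as a 19.4 kcal/mol barrier in free energy (harmonic, 1 M) above the separated molecules at ωB97M-V/def2-TZVP//B3LYP-D3(BJ)/def2-SVP in the gas phase.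

From where is the climb counted, and is there a second place to begin? For this ring closure the calculation also has a 12.1 kcal/mol barrier in electronic energy above the complex of the two partners at ωB97M-V/def2-TZVP//B3LYP-D3(BJ)/def2-SVP in the gas phase.

What becomes of the free energy on this second zero? The same saddle point then shows a 15.7 kcal/mol barrier in free energy (harmonic, 1 M) above the complex of the two partners at ωB97M-V/def2-TZVP//B3LYP-D3(BJ)/def2-SVP in the gas phase.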